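At the reactant end of the path every bond is still as drawn on the left, in a carbonyl oxide and one water molecule: `N#CCC[C:6](CCC#N)=[O+:5][O-:4].[OH2:3]>>N#CCC[C:6](CCC#N)([O:5][OH:4])[OH:3]`. The step drawn here, read from left to right, is a gas-phase addition of the O-H bond of a single water or alcohol molecule across a carbonyl oxide.

The carbonyl oxide is built around C6, which is joined to O5 by a double bond as drawn and to two methylene carbons by single bonds. O5 carries a formal positive charge and is singly bonded to the terminal oxygen O4, which carries a formal negative charge. C6 bears no hydrogen. Its two carbon substituents are identical: each is a chain of two methylene groups ending in a cyano group. A methylene group therefore stands next to C6 on either side, and each cyano group sits on the second methylene group out from C6. The two chains reappear unaltered on the right. The other partner is the water molecule, whose oxygen O3 holds two hydrogens; one is named H3, and the other carries no label.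

Two bonds form and one breaks. The new bond C6-O3 joins the water oxygen to the carbon of the carbonyl oxide. The bond O3-H3 breaks, and the new bond O4-H3 places that same hydrogen on the terminal oxygen. C6-O5 drops to a single bond, and O5 remains bonded to both C6 and O4. Both formal charges are gone from the structure on the right, which is one neutral molecule. There C6 holds four single bonds: to O3, now a hydroxyl oxygen that keeps the unnamed hydrogen; to O5, which links C6 to O4; and to the two methylene carbons. O4 with H3 completes a hydroperoxy group, so the hydroxyl group and the hydroperoxy group stand on the same carbon, C6. Two of the four substituents on C6 are the identical chains, so C6 is no stereocentre in the product. Every atom of both partners is retained in that one product molecule.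

At B3LYP-D3(BJ)/def2-SVP in the gas phase: electronic energies, counted from the complex of the two partners; a bond's progress is the share made of its change in Wiberg bond order between the path's two ends. 9.5 kcal/mol is the barrier, -28.8 kcal/mol the reaction energy. At the saddle point C6-O3 measures 1.99 Å (bond order 0.36), O4-H3 measures 1.40 Å (bond order 0.32) and O3-H3 measures 1.11 Å (bond order 0.57). There the three forming and breaking bonds have come 33% of their way on the mean; in its class, 79 steps computed alike, the median is 27% and eight of ten lie between 20% and 32%: this step lies at the upper edge of that span, within a point of its end. Up to a reaction energy of -31.0 kcal/mol, their median, these steps make up the more downhill half, with saddle points at a median of 23%; the other half at 29%: in this class the bonds have come less far at the saddle points of the more downhill steps; this step is of the less downhill half. Beside two other classes computed alike, from the most downhill on, each with its median reaction energy and the median of how far the bonds have come at its saddle points: a transfer of two hydrogens from a dihydroarene to an alkene, drawn as one step, 33 steps: -39.0 kcal/mol, 40%; this step's class, 79 steps: -31.0 kcal/mol, 27%; a four-centre elimination of a hydrogen halide, 60 steps: +14.1 kcal/mol, 50%. Eight of ten or more of the steps of this step's class keep within 7 points of its median; allow for as much on a next step of the class; less far the more downhill that next step is.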